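A: The forecaster saw the drawn structures, the list of bonds that change, and the level and medium of the calculation. It saw no computed length, no bond order, no charge and no energy.

B: Then begin where it began. What do the structures show?

A: The reactant is `C=[C:3](O[CH3:5])[O:4]N`. C3 is the alkene carbon that carries two oxygens, the methoxy oxygen and O4, and O4 bears the amino group. C5 is the methyl carbon, and H5 is one of its hydrogens.

B: And the product side?

A: Two molecules, `C=[C:3]1[CH2:5]O1` and `N[OH:4]`. The former has a three-membered ring with a methylene group outside it. Between the two pictures C5-C3 forms, O4-H5 forms, C5-H5 breaks and C3-O4 breaks. At the transition state the reacting atoms form a ring of four atoms.

B: How did the forecaster reason toward a barrier from that?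

A: The forecaster judged H5 to be an ordinary methyl hydrogen that would be costly to remove without a real base. It thought that O4 would be only a moderate acceptor for it. The forecaster pictured C5 as a saturated centre that would have to close a small ring bearing an exocyclic double bond. The forecaster argued that C3 would be an unwilling partner for a carbon nucleophile because of the two oxygens on it. The forecaster expected every one of these points to add to the barrier.

B: And the look of the transition state?

A: The forecaster expected a late transition state that would look like the ring product. It reasoned that C5-C3 would be partly formed there. It expected H5 to sit closer to O4 than to C5.

B: Now the calculation. Whose numbers are these?

A: A word on the source, then the geometry. The saddle point and the energies are the RGD1 data set's: electronic energies at B3LYP-D3/TZVP in the gas phase, each side as the set optimised it, each molecule on its own. The set assigned the saddle point to this reaction with a trained classifier and reports no path followed from it at a DFT level. Bond orders (Wiberg, IAO basis) and IAO charges are ours, at B3LYP-D3(BJ)/def2-SVP on the set's geometries. The optimised saddle point has C5-C3 at 1.91 Å at the transition state. On that distance: the forecast of 2.05 Å for C5-C3 is 0.14 Å longer than the calculated value and counts as a hit.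

B: What about the hydrogen and its new partner?

A: The same structure shows O4-H5 at 1.01 Å. The forecast of 1.35 Å for O4-H5 is 0.34 Å longer than the calculated value.

B: Which lengths do the two breaking bonds have?

A: In the computed geometry one finds C5-H5 at 1.90 Å and C3-O4 at 1.81 Å.

B: Lengths are one measure. How far has each bond come in bond order?

A: For the forming pair, C5-C3 has made 37% of its change in bond order, and O4-H5 has made 79% of its change in bond order. For the breaking pair, C5-H5 has made 85% of its change in bond order, and C3-O4 has made 56% of its change in bond order.

B: How do the hydrogen's bonds compare with the bonds between heavy atoms?

A: At the transition state, O4-H5 is further along than C5-C3, and at the transition state, C5-H5 is further along than C3-O4. Between the two heavy-atom bonds, at the transition state, C5-C3 is less advanced than C3-O4.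

B: And over all four?

A: On average the four forming and breaking bonds stand at 65% of their change in bond order at the transition state. As to where that places the saddle point, the blind forecast that the transition state would be late holds: this is a late transition state.

B: That leaves the energies. What do the two sides give?

A: In the calculation the step has a 29.9 kcal/mol reaction energy. The back reaction has a reverse barrier above the separate products that comes to 65.9 kcal/mol.

B: How high is the forward climb?

A: The computed saddle point stands for a 95.8 kcal/mol barrier above the reactant. Against that number, the blind forecast of 68.0 kcal/mol for the barrier lies 27.8 kcal/mol under the calculated value.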